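`C[C:8](C)=[S+:1][O-:2].C[C:7]#[C:9]C=O`

Two methyl groups sit on C8 of `C[C:8](C)=[S+:1][O-:2]`, and C8 is double-bonded to S1, which bears a formal positive charge and is bonded to O2, which bears a formal negative charge. The chain C8, S1, O2 has a carbon at one end and an oxygen at the other, and S1 stands in the middle, bonded to these two atoms alone. In the partner `C[C:7]#[C:9]C=O` a triple bond joins C7 and C9; a methyl group sits on C7 and an aldehyde group on C9. Each carbon of the triple bond carries one substituent, and the two substituents differ. The reaction as drawn is `C[C:8](C)=[S+:1][O-:2].C[C:7]#[C:9]C=O>>C[C:8]1(C)[S:1][O:2][C:7](C)=[C:9]1C=O`. Reading it from left to right, each end of the chain takes one carbon of the triple bond: C8 bonds to C9, the carbon with the aldehyde group, and O2 bonds to C7, the carbon with the methyl group. Two new bonds form, C8-C9 and O2-C7, and nothing leaves: every heavy atom of both partners stands in `C[C:7]1=[C:9](C=O)[C:8](C)(C)[S:1][O:2]1`. The drawn product has a ring of five atoms, C8, S1, O2, C7 and C9. C8 keeps both methyl groups and now has four single bonds. C7 and C9 are joined by a double bond within the ring, C7 with its methyl group and C9 with its aldehyde group, and the aldehyde group stands outside the ring. The formal charges on S1 and O2 are absent from the drawn product, and S1-O2 is drawn as a single bond on both sides. This step runs through one saddle point, at which the reacting atoms form a ring of five atoms. Each number in a solvent rests on single points at the gas-phase geometries, in electronic energy at B3LYP-D3(BJ)/def2-SVP, and is set against the gas phase; the barrier is counted from the complex of the two partners; up to 0.5 kcal/mol counts as about the same. The calculation gives this step a barrier of 18.8 kcal/mol in the gas phase. The conductor-like model lowers the barrier by 0.8 kcal/mol in acetonitrile and lowers it by 0.4 kcal/mol in toluene: the second counts as about the same as in the gas phase. SMD lowers the barrier by 1.0 kcal/mol in acetonitrile and lowers it by 0.4 kcal/mol in toluene: the second counts as about the same as in the gas phase. The conductor-like model and SMD lie within 0.5 kcal/mol of each other in the barrier, for each solvent. By charge is meant the IAO charge. The labelled atoms are C8, S1 and O2 of the chain and C7 and C9 of the triple bond as drawn: at them C8-C9 and O2-C7 form, C8-S1 drops to a single bond and C9-C7 drops to a double bond. Signs aside, the labelled atoms bear 0.38 e less charge at the transition state than at the reactant end of the path. In every 100 steps computed alike whose labelled atoms bear over 0.10 e less charge, signs aside, at the transition state, acetonitrile in the conductor-like model lowers the barrier in 31, raises it in 32 and leaves it about the same in 37: this step belongs to the 31 with the lower barrier; in SMD acetonitrile lowers this step's barrier. A basis as small as def2-SVP describes oxidised sulfur poorly. With the geometries unchanged, a better level, ωB97M-V/def2-TZVP, gives this step a gas-phase barrier of 26.1 kcal/mol.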